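How high is the barrier between this carbene and this aldehyde, with a methanol lying beside them, when a new carbon-carbon bond forms?

The step is drawn as `O=C(Nc1ccc(Cl)c(Cl)c1)c1cccc([CH:2]=[O:6])n1.CC1=C(C)N(C)[C:3]S1.CO>>Cc1s[c:3]([C@H:2](c2cccc(C(=O)Nc3ccc(Cl)c(Cl)c3)n2)[O-:6])[n+](C)c1C.CO`. The step is an addition of an N-heterocyclic carbene to an aldehyde, with methanol beside the oxygen.

Which bonds change? C2-C3 forms, joining the aldehyde carbon C2 to the carbene carbon C3. O6-C2 becomes single. In the product, O6 carries a formal negative charge and the ring nitrogen beside C3 carries a formal positive one. The methanol is drawn unchanged on both sides.

What sits on the reacting atoms? C3 lies in a five-membered ring, flanked by sulfur and by a nitrogen that bears a methyl group, and the two remaining ring carbons bear one methyl group each. C2 carries O6 and one hydrogen and stands on a pyridine ring, next to the ring nitrogen. The other carbon next to that nitrogen bears an amide group, whose nitrogen carries a dichlorophenyl ring.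

Throughout, the Wiberg bond orders were computed with GFN2-xTB. What does the transition state look like at these two bonds? The computed structure has C2-C3 of length 2.18 Å at the saddle, and next to it stands C2-C3 measuring 1.54 Å at the product end. How far have the two bonds changed at the transition state? The calculation yields a C2-C3 bond order of 0.30 in the transition state and an O6-C2 bond order of 1.64.

Now the energy. For what follows, numbers mean gas-phase electronic energy, measured from the path's first minimum; at the start of the path the molecules lie together as a single complex. A neural network potential named OrbMol v2 supplied both energies and geometries. The potential imitates ωB97M-V with def2-TZVPD. Electronic energies were corrected by a small network taught on similar steps at the potential's target DFT level.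

How high is the barrier asked about at the beginning? The computation yields a barrier that comes to 2.0 kcal/mol. The start is one located arrangement of the partners, in one conformer, which need not be the lowest.

And where does the step finish? The computed step closes with an energy of reaction of -9.8 kcal/mol from the first minimum to the last, with the products still together as one complex. A hydrogen bond that is not drawn joins a hydroxyl hydrogen of the methanol to O6 at all three points. One barrier of the step, forward or back, is near the error of the method.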